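The bonds of the step `C[CH:2](C)[CH:7](C[C:3](O)=[O:8])[NH2:6]>>[H]/[N:6]=[CH:7]/C[C:3](O)([OH:8])[CH:2](C)C` change in a ring of six reacting atoms at the saddle point. The bonds that change in this step: a carbon-carbon bond forms, a hydrogen-oxygen bond forms, a carbon-carbon bond breaks, a hydrogen-nitrogen bond breaks, a carbon-nitrogen single bond becomes a double bond and a carbon-oxygen double bond becomes a single bond; the members of its class, steps that start from one molecule, drawn from a public data set and recomputed here, share this pattern. The sorting looks at the changing bonds and at which of them share an atom, at nothing beyond in the molecule; the members hold up to 10 non-hydrogen atoms. The ring runs through C2, C3, O8, H6, N6 and C7. The reactant is an amino acid with a branched carbon chain. C7 bears one hydrogen, the amino nitrogen N6, the isopropyl group through its carbon C2, and a methylene group that links it to the carboxyl carbon C3. C2 bears one hydrogen and two methyl groups. C3 bears a hydroxyl group and the carbonyl oxygen O8, and N6 bears two hydrogens, one of which is H6. C2-C7 breaks and C3-C2 forms, which places the isopropyl group on the carboxyl carbon. N6-H6 breaks and O8-H6 forms, which places H6 on the carbonyl oxygen. C7-N6 rises to a double bond, and C3-O8 drops to a single bond. The product `[H]/[N:6]=[CH:7]/C[C:3](O)([OH:8])[CH:2](C)C` is an imine and a diol on one carbon: N6 and C7 each bear one hydrogen, and C3 bears two hydroxyl groups and the isopropyl group. One level throughout, B3LYP-D3(BJ)/def2-SVP, gas phase, geometries and harmonic frequencies included; in this class one molecule passes through the saddle point; each barrier is taken from the minimum at the reactant end of the path. The energy that vibrations keep at absolute zero, the zero-point energy, differs between starting point and saddle point: that difference is added to the electronic barrier. A correction of -3.7 kcal/mol leads from this step's barrier of 76.0 kcal/mol in electronic energy to 72.3 kcal/mol with zero-point energy. 53 of this class's steps give a median correction of -3.3 kcal/mol; their middle four fifths span -4.6 kcal/mol to -1.9 kcal/mol; the step told here lies inside that range. With 3.3 kcal/mol taken off, the electronic barrier met the barrier with zero-point energy within 1.4 kcal/mol in at least four of five counted steps; the same serves for a further step of the class. The rule's answer for this step is 72.7 kcal/mol, the calculated barrier 72.3 kcal/mol; they part by 0.4 kcal/mol: inside the margin.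

How often such an estimate holds was counted on some computed cases of the class; for further cases it may hold less often.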